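The case under discussion is `C[N:5]=[N+:8]=[N-:3].COC(=O)OC[C:9]#[CH:1]>>COC(=O)OC[c:9]1[n:5](C)[n:8][n:3][cH:1]1`. The step drawn here, read from left to right, is a 1,3-dipolar cycloaddition of an azide to an alkyne. Two bonds have to be made, N5-C9 and N3-C1, and no link between atoms has to be broken. The first partner is methyl azide, a chain of three nitrogens: N5 carries the methyl group, N8 in the middle is drawn with a formal positive charge, and N3 at the end is drawn with a formal negative charge. The second partner is a terminal alkyne. Its C1 carries a hydrogen; its C9 carries a methylene group, and that methylene is bonded through oxygen to a methyl carbonate group. N5-C9 joins the methyl-bearing nitrogen to the substituted alkyne carbon, and N3-C1 joins the terminal nitrogen to the carbon with the hydrogen. The product is a five-membered ring of N5, N8, N3, C1 and C9, with the methyl group on N5 and the methylene group on C9. C9-C1, a triple bond in the alkyne, and N8-N3, a double bond in the azide, are both bonds of that ring. Every structure stays as optimised in the gas phase; a solvent model changes the energy alone; every barrier is taken from the separated molecules; one level serves throughout, B3LYP-D3(BJ)/def2-SVP, and the energies are electronic. For this step a barrier of 12.5 kcal/mol in the gas phase stands beside one of 13.5 kcal/mol in a conductor-like polarizable continuum model of toluene: the change of medium shifts the barrier by +1.0 kcal/mol. With 486 steps of this class counted, the shifts centre on a median of +1.1 kcal/mol, with eight of ten inside +0.6 kcal/mol to +1.7 kcal/mol; this step is one of the counted; it lies within that span. Should a further step of the class come up, the estimate of the barrier in the conductor-like model of toluene is the value in the gas phase plus 1.1 kcal/mol; that estimate has a margin of 0.6 kcal/mol (so far does the span reach from its median); the margin is as wide as the shift scatters in the class and says nothing of a model's accuracy; with 0.6 kcal/mol of margin on 1.1 kcal/mol, eight cases of ten share the sign of the shift, while its size runs from +0.6 kcal/mol to +1.7 kcal/mol. On the present step 12.5 kcal/mol plus 1.1 kcal/mol comes out at 13.6 kcal/mol; in the conductor-like model of toluene the calculation finds 13.5 kcal/mol, so that 0.1 kcal/mol lies between the two, inside the margin; had nothing been added, 1.0 kcal/mol would lie between the two.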